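`C=[C:1]1[CH-:8][C@@H:9](C)[N@H+:3]1C`

What happens to the bonds when this charged four-membered ring opens, and what margin should I keep on the barrier of a further step of this sort?

Start with the drawing, where a methyl group sits on C9, another methyl group on N3, and a methylene group on C1: `C=[C:1]1[CH-:8][C@@H:9](C)[N@H+:3]1C>>C=[C:1](/[CH:8]=[CH:9]\C)[NH:3]C`. Sorted by what happens to the bonds, this step stands with steps that start from one molecule, from a public data set, recomputed at one level, in which likewise a carbon-nitrogen bond breaks and a carbon-carbon single bond becomes a double bond. Membership goes by the changing bonds and by which of them share an atom, not by what else the molecule bears; the largest member has 10 non-hydrogen atoms.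

The reactant is a four-membered ring made of C1, C8, C9 and N3. N3 carries the positive charge and bears one hydrogen, with C1 and C9 as its ring neighbours. C8 carries the negative charge, bears one hydrogen and stands between C1 and C9. C9 bears one hydrogen and is joined to both C8 and N3. C1 holds its methylene group through a carbon-carbon double bond outside the ring. In the step, N3-C9 breaks and the ring is gone. The product is an open chain with no formal charges: C8-C9 rises to a double bond, and N3 now bears a hydrogen, its methyl group and C1 as its three neighbours.

B3LYP-D3(BJ)/def2-SVP, gas phase, for energies, geometries and harmonic frequencies alike; in this class one molecule passes through the saddle point, and both barriers count from the minimum at the reactant end of the path. Vibrations keep half a quantum each even at absolute zero: the zero-point energy; its change on the way to the saddle point goes into the barrier. This step's barrier is 10.2 kcal/mol in electronic energy and 9.0 kcal/mol with zero-point energy: a correction of -1.2 kcal/mol. 74 steps counted for the class: a median correction of -1.1 kcal/mol, four in five between -1.4 kcal/mol and -0.7 kcal/mol; this step's correction lies inside that range. The rule to carry over: electronic barrier less 1.1 kcal/mol gives the barrier with zero-point energy, within 0.4 kcal/mol for at least four in five counted steps. The rule's answer for this step is 9.1 kcal/mol, the calculated barrier 9.0 kcal/mol; they part by 0.1 kcal/mol: inside the margin.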